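Groups around the reacting atoms in `C[C@@H:8]1[CH:5]=[C:6](c2ccco2)[CH2:9][C:7]1=[O:4]>>C/[CH:8]=[CH:5]\[C:6](c1ccco1)=[CH2:9].[C-:7]#[O+:4]`: C7 is a carbonyl carbon, double-bonded to O4, and its two ring neighbours are C8 and C9. C8 carries a methyl group and one hydrogen and is a stereocentre; C9 carries two hydrogens and sits next to C6, which bears a furan ring. The step drawn here, read from left to right, is a cheletropic loss of carbon monoxide from a cyclic ketone to a diene. Left side, one molecule: a five-membered ring of C7, C8, C5, C6 and C9, with C5 carrying one hydrogen. Right side, two molecules. One is carbon monoxide, drawn with a triple bond between C7 and O4, a formal minus charge on C7 and a formal plus charge on O4. The other is an open-chain diene whose four-carbon backbone runs C8, C5, C6, C9, with the methyl group on C8 and a methylene end at C9. C8-C7 and C9-C7 break, and no new bond joins atoms that were apart on the left. C8-C5 rises to a double bond, C6-C9 rises to a double bond, and C5-C6 drops to a single bond. The double bond C8-C5 is drawn with the methyl group and C6 cis. The energies are electronic, in the gas phase; the two levels differ in how the energy is computed, not in the structures: the geometries are those of B3LYP-D3(BJ)/def2-SVP; by reaction energy is meant the difference between the separate, relaxed molecules of the two sides. This step's reaction energy reads 32.9 kcal/mol at B3LYP-D3(BJ)/def2-SVP and 27.4 kcal/mol at ωB97M-V/def2-TZVP: a shift of -5.5 kcal/mol. In this class, with 454 steps counted, the shift has its median at -4.6 kcal/mol; -6.5 kcal/mol to -3.4 kcal/mol holds eight of ten; this step is among those counted and lies inside that span. For a further step of this class, the reaction energy at ωB97M-V/def2-TZVP is estimated as the one at B3LYP-D3(BJ)/def2-SVP less 4.6 kcal/mol, allowing 1.9 kcal/mol (how far that span reaches from its median); that margin is on the change of level alone. For this step the rule yields 32.9 kcal/mol less 4.6 kcal/mol, that is 28.3 kcal/mol; the value computed at ωB97M-V/def2-TZVP is 27.4 kcal/mol, a gap of 0.9 kcal/mol, inside the margin.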